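How high is the barrier of this step, and does it have a single value?

Start with the drawing: `Cl/[CH:9]=[CH:7]\[CH:6]=[CH2:5].c1coc([CH:1]=[O:2])n1>>Cl[C@H:9]1[CH:7]=[CH:6][CH2:5][C@@H:1](c2ncco2)[O:2]1`. On the diene, C9 carries the chlorine and C5 is a methylene end. On the aldehyde, C1 carries the oxazole ring, joined through the ring carbon between its oxygen and its nitrogen, and C1 is double-bonded to O2. Two bonds form, C5-C1 and C9-O2, and a six-membered ring closes. C6-C7 rises to a double bond. C1-O2 drops to a single bond, C5-C6 drops to a single bond and C7-C9 drops to a single bond. The step drawn here, read from left to right, is a hetero-Diels-Alder reaction of a diene with a heterodienophile.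

What would one expect from these structures alone? The forecaster reasoned that a carbonyl group should be a poor partner for a simple diene unless it is made electron-poor. It thought the oxazole ring would withdraw electron density through its nitrogen and activate the aldehyde somewhat. It expected the chlorine on C9 to lower the reactivity slightly. The forecaster judged that the barrier would sit toward the upper end of what weakly activated neutral partners need. For the energy of the whole step, the forecaster argued that two pi bonds would give way to two sigma bonds. It reasoned that carbonyl pi bonds are strong and that the step should release less energy than an all-carbon one. It guessed a moderately downhill reaction.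

Now to the calculation. For what comes next, unless something else is named, barriers are counted from the separated molecules and given in electronic energy, in the gas phase, at ωB97M-V/def2-TZVP//B3LYP-D3(BJ)/def2-SVP. The transition state computed for this step is the exo one; the endo one lies lower in energy. The calculation finds a 29.9 kcal/mol barrier in electronic energy above the separated molecules at ωB97M-V/def2-TZVP//B3LYP-D3(BJ)/def2-SVP in the gas phase. The blind forecast of 27.5 kcal/mol for the barrier in electronic energy above the separated molecules at ωB97M-V/def2-TZVP//B3LYP-D3(BJ)/def2-SVP in the gas phase turned out 2.4 kcal/mol too low.

So much for one value; the same saddle point has others beside it. With the saddle point and the minima on both sides kept as optimised at B3LYP-D3(BJ)/def2-SVP, the barrier in electronic energy above the separated molecules in the gas phase comes to 24.6 kcal/mol at B3LYP-D3(BJ)/def2-SVP, 26.7 kcal/mol at M06-2X/6-31G(d), 25.7 kcal/mol at PBE0-D3(BJ)/def2-TZVP, 31.0 kcal/mol at ωB97X-D/6-311+G(d,p) and 29.9 kcal/mol at ωB97M-V/def2-TZVP. Three of these levels can be set against the one that made the geometries. In one case, in electronic energy in the gas phase, the change from B3LYP-D3(BJ)/def2-SVP to M06-2X/6-31G(d)//B3LYP-D3(BJ)/def2-SVP raises the barrier, counted from the separated molecules, by 2.1 kcal/mol. In another, in electronic energy in the gas phase, the change from B3LYP-D3(BJ)/def2-SVP to PBE0-D3(BJ)/def2-TZVP//B3LYP-D3(BJ)/def2-SVP raises the barrier, counted from the separated molecules, by 1.1 kcal/mol. And in a third, in electronic energy in the gas phase, the change from B3LYP-D3(BJ)/def2-SVP to ωB97X-D/6-311+G(d,p)//B3LYP-D3(BJ)/def2-SVP raises the barrier, counted from the separated molecules, by 6.4 kcal/mol.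

Where does the step lead? In the calculation it ends with a reaction energy that comes to -20.6 kcal/mol in electronic energy between the minima at the two ends of the path at B3LYP-D3(BJ)/def2-SVP in the gas phase. It also has a reaction energy that comes to -25.0 kcal/mol in electronic energy between the minima at the two ends of the path at ωB97M-V/def2-TZVP//B3LYP-D3(BJ)/def2-SVP in the gas phase. The calculation adds a reaction energy that comes to -31.5 kcal/mol in electronic energy between the separate, relaxed molecules of the two sides at ωB97M-V/def2-TZVP//B3LYP-D3(BJ)/def2-SVP in the gas phase. The blind forecast of -13.5 kcal/mol for the reaction energy in electronic energy between the separate, relaxed molecules of the two sides at ωB97M-V/def2-TZVP//B3LYP-D3(BJ)/def2-SVP in the gas phase turned out 18.0 kcal/mol too high.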